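The reaction as drawn is `C[C-:3]([N+:8](c1cccnc1)=[CH2:2])[CH:5]=[C:1](C)[CH3:4]>>C/[C:3]([N:8](c1cccnc1)[CH3:2])=[CH:5]/[C:1](C)=[CH2:4]`. In the reactant, N8 carries a formal positive charge and bears a pyridine ring, and a double bond joins it to C2, a methylene end with two hydrogens. Its neighbour C3 carries the formal negative charge and bears a methyl group. C3 is also bonded to C5, a vinyl carbon with one hydrogen, and a double bond joins C5 to C1. C1 bears two methyl groups, and one of these is built on C4, which holds H4.

The step drawn here, read from left to right, is a [1,6] shift of hydrogen from a methyl group, cis to the dipole on the far carbon of the vinyl group, to the methylene end of a vinyl azomethine ylide, giving an N-methyl-1-aminodiene.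

Which bonds change, and between which atoms? H4-C4 breaks and H4-C2 forms. C4-C1 rises to a double bond, and so does C5-C3. C1-C5 drops to a single bond, and so does N8-C2.

What is new in the product? C2 is now a methyl group on a neutral N8, C4 is a methylene end, the formal charges are gone, and the chain from C3 through C5 and C1 to C4 is a diene.

Gas phase, electronic energies, barriers from the reactant at its lowest located minimum; the geometries come from B3LYP-D3(BJ)/def2-SVP. 5.1 kcal/mol at B3LYP-D3(BJ)/def2-SVP, 7.7 kcal/mol at ωB97M-V/def2-TZVP: this step's barrier moves by +2.6 kcal/mol between the two. Computed alike, 127 steps of its class show a median move of +2.3 kcal/mol; eight of ten of those steps lie between +1.2 kcal/mol and +3.3 kcal/mol: this step lies inside that span. The ωB97M-V/def2-TZVP barrier of a next step computed alike is estimated from its B3LYP-D3(BJ)/def2-SVP barrier by adding the class's median, and 1.1 kcal/mol is the allowance: in the class itself that held for eight of ten or more of the steps. This step's own barriers, 5.1 kcal/mol at B3LYP-D3(BJ)/def2-SVP and 7.7 kcal/mol at ωB97M-V/def2-TZVP, differ by 2.6 kcal/mol; after the median is added the sum, 7.4 kcal/mol, stands 0.3 kcal/mol away, within the allowance. This step is itself among the 127 steps counted.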